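The question is which bonds change in `O=CC/[C:4]([CH2:6]C=O)=[O+:1]/[O-:9]>>O=CC/[C:4](=[CH:6]\C=O)[O:1][OH:9]` and how high the barrier of this step stands. In the reactant `O=CC[C:4]([CH2:6]C=O)=[O+:1][O-:9]`, C4 is the carbon of a carbonyl oxide: it is double-bonded to O1, which bears the formal positive charge, and O1 is bonded to O9, which bears the formal negative charge. C4 also carries two methylene groups, each bearing a formyl group; one of these methylene carbons is C6, which bears H6. The step drawn here, read from left to right, is a 1,4-shift of a hydrogen from the syn alkyl group of a carbonyl oxide to its end oxygen. The C6-H6 bond breaks and the O9-H6 bond forms. C4-O1 drops to a single bond, and C6-C4 rises to a double bond. In the product `O=C/[CH:6]=[C:4](\CC=O)[O:1][OH:9]`, O1 and O9 make up a hydroperoxide group on C4, C6 bears one hydrogen beside its formyl group, and the formal charges are gone. The two barriers told here count from the reactant at its lowest located minimum; in this class one molecule passes through the saddle point; all at B3LYP-D3(BJ)/def2-SVP in the gas phase, the geometries and harmonic frequencies too. No vibration is ever at rest; what all of them keep at absolute zero is the zero-point energy, and its change enters the barrier. In electronic energy the barrier is 9.9 kcal/mol, with zero-point energy 7.3 kcal/mol: this step's correction comes to -2.6 kcal/mol. The class is counted over 52 steps: their median correction is -2.7 kcal/mol, and four in five of them fall between -3.1 kcal/mol and -2.4 kcal/mol; the step told here lies inside that range. For a further step of the class: its electronic barrier less 2.7 kcal/mol, margin 0.4 kcal/mol: enough in at least four of five counted steps. What the median correction gives here, 7.2 kcal/mol, misses the computed 7.3 kcal/mol by 0.1 kcal/mol: inside the margin.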